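Notes on `C[N+:1](=[CH2:7])[N-:2]C(=O)c1ccccc1.FC(F)[C:5]#[CH:4]>>C[N:1]1[CH2:7][C:5](C(F)F)=[CH:4][N:2]1C(=O)c1ccccc1`, starting with what sits where. N1 carries a methyl group and a formal positive charge, and its double bond goes to the methylene end, C7. Next to it, N2 carries a formal negative charge and the benzoyl group, bonded through its carbonyl carbon. In the alkyne, C5 bears the difluoromethyl group and C4 bears one hydrogen. As drawn, from left to right, this step is a 1,3-dipolar cycloaddition of an azomethine imine to an alkyne.

Two bonds form: C7-C5 joins the methylene end to the substituted alkyne carbon, and N2-C4 joins the benzoyl-bearing nitrogen to the terminal carbon. C7-N1 drops to a single bond and C5-C4 drops to a double bond. The product is a five-membered ring made of N1, C7, C5, C4 and N2, with the formal charges gone.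

The saddle point and the minima on both sides were optimised at B3LYP-D3(BJ)/def2-SVP, and every other level here is a single point on those geometries. How high is the barrier of this one saddle point at each level? How far does the number differ from level to level? What follows is electronic energy at B3LYP-D3(BJ)/def2-SVP in the gas phase, with each barrier counted from the separated molecules, wherever nothing else is named.

Shifts come ahead of the barriers in these notes. Taking the basis set of the geometry's own level to begin with, with B3LYP-D3(BJ)/def2-SVP as the reference, B3LYP/def2-SVP//B3LYP-D3(BJ)/def2-SVP gives a barrier, counted from the separated molecules, that is 8.5 kcal/mol higher, in electronic energy in the gas phase. Now a change of basis set: with B3LYP-D3(BJ)/def2-SVP as the reference, B3LYP/6-31G(d)//B3LYP-D3(BJ)/def2-SVP gives a barrier, counted from the separated molecules, that is 7.6 kcal/mol higher, in electronic energy in the gas phase (this shift includes the effect of dropping the dispersion correction). Then comes another functional with another basis set: with B3LYP-D3(BJ)/def2-SVP as the reference, ωB97M-V/def2-TZVP//B3LYP-D3(BJ)/def2-SVP gives a barrier, counted from the separated molecules, that is 3.9 kcal/mol higher, in electronic energy in the gas phase.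

Now the barriers themselves, in the same order. The reference level comes out with a 2.2 kcal/mol barrier at B3LYP-D3(BJ)/def2-SVP in the gas phase, in electronic energy, above the separated molecules. For the first single point, the calculation has a 10.7 kcal/mol barrier at B3LYP/def2-SVP//B3LYP-D3(BJ)/def2-SVP in the gas phase, in electronic energy, above the separated molecules. The second single point carries a 9.8 kcal/mol barrier at B3LYP/6-31G(d)//B3LYP-D3(BJ)/def2-SVP in the gas phase, in electronic energy, above the separated molecules. The last of the four gives a 6.1 kcal/mol barrier at ωB97M-V/def2-TZVP//B3LYP-D3(BJ)/def2-SVP in the gas phase, in electronic energy, above the separated molecules.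

What about the whole reaction, from the two reactants to the ring? The reference level has a reaction energy of -67.2 kcal/mol at B3LYP-D3(BJ)/def2-SVP in the gas phase, in electronic energy, between the separate, relaxed molecules of the two sides. Next on the list stands a reaction energy of -59.2 kcal/mol at B3LYP/def2-SVP//B3LYP-D3(BJ)/def2-SVP in the gas phase, in electronic energy, between the separate, relaxed molecules of the two sides. After that comes a reaction energy of -59.4 kcal/mol at B3LYP/6-31G(d)//B3LYP-D3(BJ)/def2-SVP in the gas phase, in electronic energy, between the separate, relaxed molecules of the two sides. The list closes with a reaction energy of -65.4 kcal/mol at ωB97M-V/def2-TZVP//B3LYP-D3(BJ)/def2-SVP in the gas phase, in electronic energy, between the separate, relaxed molecules of the two sides.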